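In `C/[C:8](N)=[C:3](N)\[CH:6]=[CH:2]/O` four carbon atoms form a chain, C8, C3, C6 and C2. C8 carries a methyl group and an amino group. C3 carries a second amino group. C6 carries only hydrogen, and C2 carries a hydroxyl group. The product is `C[C:8]1(N)[CH:2](O)[CH:6]=[C:3]1N`.

Which bonds must change? The two ends of the chain join: C8-C2 forms, and a ring of four atoms closes. C3-C8 drops to a single bond, C3-C6 rises to a double bond, and C2-C6 drops to a single bond. In the product C8 has four single bonds, to the methyl group, the amino group, C3 and C2.

What would one expect from the structures alone? The forecaster reasoned that this is a four-electron ring closure of a conjugated chain, so that it should pass through a single transition state with no intermediate. The forecaster argued that the lone pairs of the amino and hydroxyl groups stabilise the open chain, and that closing the ring would destroy much of this conjugation. With the cost of the small ring added, the forecaster judged the step to be uphill. From that it inferred a transition state that should look like the product, with the chain ends close together when the energy peaks. The forecaster also thought that the donating groups on both chain ends would push the barrier up, and it expected a high value for a closure of this kind.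

Two conventions come ahead of the numbers. For what follows, energies are given in electronic energy at B3LYP-D3(BJ)/def2-SVP in the gas phase, unless something else is named, and a barrier is counted from the minimum at the reactant end of the path. Also, bond orders are Wiberg bond orders in the IAO basis.

Where do the two chain ends stand on the way up? The calculation gives a point on the reactant side of the summit: 25% into the stretch of the path in which the bonds change, the electronic energy at B3LYP-D3(BJ)/def2-SVP in the gas phase stands at 37.4 kcal/mol above the minimum at the reactant end of the path; C8-C2 is 2.47 Å long (bond order 0.19).

Where is the summit? According to the calculation, the transition state comes at 50% of the stretch of the path in which the bonds change. On its position: the blind forecast that the transition state would be late does not hold: judged by how far the bond changes have come, the transition state is central.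

How high is it? The calculation gives a barrier of 44.3 kcal/mol in electronic energy above the minimum at the reactant end of the path at B3LYP-D3(BJ)/def2-SVP in the gas phase. On the same geometries, the second method gives a barrier of 46.5 kcal/mol in electronic energy above the minimum at the reactant end of the path at ωB97M-V/def2-TZVP//B3LYP-D3(BJ)/def2-SVP in the gas phase. On the height: the blind forecast of 40.0 kcal/mol for the barrier in electronic energy above the minimum at the reactant end of the path at B3LYP-D3(BJ)/def2-SVP in the gas phase came out 4.3 kcal/mol too low.

Is there any pause on the way? On the shape of the path: the blind forecast that the path would run in one stage holds: the path has a single stage.

What remains is the new bond close to the product end. In the calculation, 96% into the stretch of the path in which the bonds change, the electronic energy at B3LYP-D3(BJ)/def2-SVP in the gas phase stands at 24.1 kcal/mol above the minimum at the reactant end of the path; C8-C2 is 1.74 Å long (bond order 0.84).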